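What does the barrier of `N[CH:5]=[CH2:1].NO[CH:9]=O>>NO[C:9](=O)[CH2:1][CH2:5]N` come to, and what margin goes with it on a further step of this sort?

Two bonds have to be made, C1-C9 and C5-H9, and one has to be broken, C9-H9. This step is classed by the bonds that change in it: a carbon-carbon bond forms, a carbon-hydrogen bond forms, a carbon-hydrogen bond breaks and a carbon-carbon double bond becomes a single bond; the other members are steps that start from two molecules, taken from a public data set and computed anew, that share this pattern. Of a structure only the changing bonds, and which of them have an atom in common, decide on membership; 10 non-hydrogen atoms is the largest member's size.

Now the two molecules. The first is a two-carbon unit with a double bond between C1 and C5. C1 is the terminal carbon and carries two hydrogens; C5 carries one hydrogen and an amino group. The second molecule is built around a single carbon, C9, which carries H9, a doubly bonded oxygen and a singly bonded oxygen, and that singly bonded oxygen bears an amino group of its own. C1-C5 drops to a single bond, and the two atoms parted at C9-H9 go to its two ends: C9 to C1, the terminal carbon, and H9 to C5, the carbon with the amino group. At the saddle point the reacting atoms C1, C5, H9 and C9 form a ring of four atoms. The product has one new carbon-carbon bond, and with it a chain of three carbons: C9 now bears C1 in place of H9, and C5 now bears two hydrogens beside its amino group.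

The two barriers are taken from the separated molecules; one level serves throughout, B3LYP-D3(BJ)/def2-SVP, for geometries and harmonic frequencies too; free energies are for ideal gases at 1 atm each, 298.15 K; in this class two molecules meet at the saddle point. The Gibbs free energy of activation is the electronic barrier plus the changes in zero-point energy and thermal enthalpy, plus the entropy term, which is minus the temperature times the change in entropy. This step's barrier: 43.9 kcal/mol in electronic energy, 56.7 kcal/mol in free energy; the correction is +12.8 kcal/mol. The entropy term alone comes to +13.8 kcal/mol: at the saddle point two molecules move as one unit, and free motion has turned into vibration. 72 steps of the class are counted: their median correction is +12.5 kcal/mol, and four of five run from +10.0 kcal/mol to +14.5 kcal/mol; this step's correction lies inside that range. Adding 12.5 kcal/mol to the electronic barrier of each of these steps gave the one in free energy to within 2.5 kcal/mol in at least four cases in five: the margin to keep. This step's own sum, 56.4 kcal/mol, misses the computed 56.7 kcal/mol by 0.3 kcal/mol: inside the margin.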